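`COC(=O)[C:7](C(C)=O)=[N+:6]=[N-:1].FC(F)(F)[C:5]#[CH:4]`

On the diazo side, carbon C7 carries a methyl ester group and an acetyl group and is bonded to N6; on the alkyne side, C5 carries a trifluoromethyl group and C4 carries a hydrogen atom: `COC(=O)[C:7](C(C)=O)=[N+:6]=[N-:1].FC(F)(F)[C:5]#[CH:4]>>COC(=O)[C@@:7]1(C(C)=O)[N:6]=[N:1][C:5](C(F)(F)F)=[CH:4]1`. The step drawn here, read from left to right, is a 1,3-dipolar cycloaddition of a diazo compound to an alkyne. The left side holds two molecules. In the first, the chain C7, N6, N1 is drawn with two double bonds, a formal positive charge on the central N6 and a formal negative charge on the terminal N1, and C7 bears no hydrogen. The second is a terminal alkyne, with C4 and C5 joined by a triple bond. The right side holds one molecule, a five-membered ring of C7, N6, N1, C5 and C4, drawn with no formal charges. Two bonds form: C7-C4 joins the diazo carbon to the hydrogen-bearing alkyne carbon, and N1-C5 joins the terminal nitrogen to the alkyne carbon that bears the trifluoromethyl group. No pair of bonded atoms comes apart. C7-N6 drops to a single bond, and C4-C5, a triple bond on the left, is a double bond on the right. In the product, C7 has four different neighbours, the ester carbon, the acetyl carbon, N6 and C4, and it is drawn with one defined configuration. Electronic energies in the gas phase are used throughout; reaction energies are differences between the separate, relaxed molecules of the two sides; only the level of the energy changes: the geometries are those of B3LYP-D3(BJ)/def2-SVP. The reaction energy of this step is -41.8 kcal/mol at B3LYP-D3(BJ)/def2-SVP, -35.0 kcal/mol at B3LYP-D3(BJ)/def2-TZVP: a shift of +6.8 kcal/mol. Within the class, over 479 counted steps, the same change of level shifts the reaction energy by +5.4 kcal/mol in the median, by +4.5 kcal/mol to +7.5 kcal/mol in eight of ten; this step, one of those counted, lies inside that span. With a further step of this class in hand, the estimate of the reaction energy at B3LYP-D3(BJ)/def2-TZVP is the value at B3LYP-D3(BJ)/def2-SVP plus 5.4 kcal/mol; the margin is 2.1 kcal/mol, that span's farthest reach from its median; such a margin covers the move from one level to the other and says nothing of the error left at the second. Applied to this step, the rule turns -41.8 kcal/mol into -36.4 kcal/mol (plus 5.4 kcal/mol); at B3LYP-D3(BJ)/def2-TZVP the calculation gives -35.0 kcal/mol, 1.4 kcal/mol away, inside the margin.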